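How far along its path does the saddle point of this step lie, how does that position go with the reaction energy, and does this step go with its class?

At the reactant end of the path, before any bond has started to change, there is a single molecule, and the step as drawn is `O=[c:5]1[o:3][c:6](-c2cccc(-c3ccco3)c2)[n:8][s:2]1>>O=[C:5]=[O:3].c1cc(-c2ccco2)cc([C:6]#[N+:8][S-:2])c1`. As drawn, from left to right, this step is a loss of carbon dioxide from a 1,3,4-oxathiazol-2-one to a nitrile sulfide.

The reactant, `O=[c:5]1[o:3][c:6](-c2cccc(-c3ccco3)c2)[n:8][s:2]1`, holds a five-membered ring. Going round that ring, the atoms are C5, O3, C6, N8 and S2, and S2 closes back onto C5. C5 is a carbonyl carbon: it carries an oxygen outside the ring and is bonded to O3 and S2 within it. C6 stands between O3 and N8 and carries a benzene ring. That benzene ring bears a furan ring at the position meta to C6, joined through the furan carbon next to the furan oxygen. The reacting atoms carry nothing further: O3, N8 and S2 have no substituent, and no hydrogen sits on any atom of the five-membered ring. The reactant is drawn with no formal charges.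

Two bonds break in this step, C6-O3 and S2-C5. Both belong to the five-membered ring, and they share no atom. C5 and O3 stay bonded to each other, and C6, N8 and S2 stay joined in a chain, so the ring comes apart into two molecules.

One of them is carbon dioxide, `O=[C:5]=[O:3]`, made of C5, O3 and the carbonyl oxygen. In it C5-O3 is drawn as a double bond. The other is the nitrile sulfide, `[S-:2][N+:8]#[C:6]c1cccc(-c2ccco2)c1`, made of the remaining ring atoms and everything attached to them. C6 keeps its benzene ring, and C6-N8 is drawn there as a triple bond. N8 carries a positive formal charge, and S2, now the end atom of the chain, carries a negative one. The benzene ring and the furan ring are drawn alike on both sides of the arrow.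

Counted from the minimum at the reactant end of the path, the energies are electronic, at B3LYP-D3(BJ)/def2-SVP in the gas phase; how far a bond has come is measured by the share made of its change in Wiberg bond order from end to end of the path. 33.6 kcal/mol is the barrier, +8.4 kcal/mol the reaction energy. The saddle point has C6-O3 at 2.05 Å (bond order 0.27) and S2-C5 at 2.19 Å (bond order 0.53). On the mean the two breaking bonds have come 62% of their way at the saddle point; the 144 steps of its class computed alike show a median of 62%, eight of ten between 61% and 62%: this step lies at the upper edge of that span, within a point of its end. Halved at the median of their reaction energies, +8.4 kcal/mol, these steps show a median of 62% at the saddle points of the less uphill half and of 62% in the other half: within a point of each other: in this class the two halves do not part; this step is of the less uphill half. Taken class by class, 116 classes computed alike: the classes' saddle points lie at a median of 27% in the third with the most downhill median reaction energies (-107.7 kcal/mol to -31.9 kcal/mol), 40% in the middle third, 51% in the third at the uphill end (-6.0 kcal/mol to +37.8 kcal/mol); this step's class, at +8.4 kcal/mol, belongs to the last third; for related steps textbooks know this direction, the more downhill the earlier the saddle point, as the Hammond postulate. In 100 of every 100 steps of this step's class the bond that stands in C6-O3's place is further along at the saddle point than the one in S2-C5's, in 0 the other way round; in 0 the two are level or no call can be made; in this step C6-O3 is the further along. A next step of this step's class has one point to allow for around the class's median: eight of ten or more of its steps keep within that. B3LYP-D3(BJ)/def2-SVP puts this step's barrier too low: on the same geometries ωB97M-V/def2-TZVP gives 41.1 kcal/mol. ωB97M-V/def2-TZVP also gives this step a reaction energy of +17.2 kcal/mol, though it may overshoot there. At ωB97M-V/def2-TZVP the median reaction energy for this step's class would be about +17 kcal/mol in place of +8.4 kcal/mol.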